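`O=[C:10]1[O:9][C@@H:2]2[CH:3]=[CH:7][C@@:11]1(F)[CH:6]=[C:8]2C1CC1>>O=[C:10]=[O:9].F[c:11]1[cH:7][cH:3][cH:2][c:8](C2CC2)[cH:6]1` is the cyclopropyl member, and `CC(C)(C)[C:8]1=[CH:6][C@:11]2(F)[C:10](=O)[O:9][C@H:2]1[CH:3]=[CH:7]2>>O=[C:10]=[O:9].CC(C)(C)[c:8]1[cH:2][cH:3][cH:7][c:11](F)[cH:6]1` is the tert-butyl member. Taken from left to right as drawn, the one reaction is a retro-Diels-Alder loss of carbon dioxide from the bicyclic adduct of a 2-pyrone and an alkyne and so is the other.

The single change between the two structures is the group on C8: a cyclopropyl ring in the cyclopropyl member, a tert-butyl group in the tert-butyl member. The left-hand side of each reaction is one bicyclic molecule. Its bridgehead atoms C2 and C11 are joined by three two-atom bridges: C3 and C7, drawn with a double bond; C8 and C6, also drawn with a double bond; and the lactone bridge of O9 and C10. C11 carries the fluorine. The right-hand side is two molecules: carbon dioxide and a fluorobenzene that carries the member's group. In both reactions C11-C10 and C2-O9 are gone, and O9-C10 rises to a double bond in the carbon dioxide. The six carbons C2, C3, C7, C11, C6 and C8 make up the benzene ring on the right: C11-C7, C11-C6, C3-C2 and C2-C8 gain double-bond character, while C7-C3 and C6-C8, drawn double on the left, become bonds of that ring. On the left-hand side the group stands on C8, which is bonded to C2, so it sits next to an atom whose bond breaks, and C8 lies two bonds from C11 by way of C6. On the right-hand side it stands on the same carbon, meta to the fluorine.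

At neither level is a structure relaxed again: reactants and products stand as optimised at B3LYP-D3(BJ)/def2-SVP; two reaction energies within 1.0 kcal/mol of each other are too close to call; otherwise the more negative one is named as the lower; the four reaction energies are electronic energies, computed for the gas phase; both reaction energies are defined alike: the difference between the separate, relaxed molecules of the two sides, with the left-hand side subtracted. At B3LYP-D3(BJ)/def2-SVP, -50.9 kcal/mol is computed as the reaction energy of the cyclopropyl member, -48.9 kcal/mol as that of the tert-butyl member, so that the cyclopropyl member lies 2.0 kcal/mol lower. The reaction energies at B3LYP-D3(BJ)/def2-TZVP are -55.8 kcal/mol (the cyclopropyl member) and -53.9 kcal/mol (the tert-butyl member); the difference comes to 1.9 kcal/mol, and the lower value belongs to the cyclopropyl member. On paper, the tert-butyl member's reaction forwards and the cyclopropyl member's backwards add up to an exchange, whose energy is the tert-butyl member's reaction energy less the cyclopropyl member's. As the level changes, the cyclopropyl member's reaction energy shifts by -4.9 kcal/mol, the tert-butyl member's by -5.0 kcal/mol; the difference reads +2.0 kcal/mol at B3LYP-D3(BJ)/def2-SVP and +1.9 kcal/mol at B3LYP-D3(BJ)/def2-TZVP and so changes by 0.1 kcal/mol. Within the class (326 counted pairs from 245 reactions), 0.3 kcal/mol is the median size of a difference's change, 5.4 kcal/mol that of a reaction energy's shift; in eight pairs out of ten the change is 0.5 kcal/mol or less; ranking is possible at B3LYP-D3(BJ)/def2-SVP for 247 pairs: at B3LYP-D3(BJ)/def2-TZVP the ranking comes out the same in 228, opposite in none, too close to call in 19; this pair is part of that count. Given a further pair from this class, take the difference as it stands at B3LYP-D3(BJ)/def2-SVP and use that value at B3LYP-D3(BJ)/def2-TZVP: eight pairs out of ten stay within 0.5 kcal/mol; the ranking is kept in 228 of 247 ranked pairs; the 0.3 kcal/mol of a difference compares with 5.4 kcal/mol for a reaction energy on its own: at least double; agreement between the two settings is counted; the accuracy of either level is a separate matter. For this pair the rule is off by 0.1 kcal/mol, a miss within the 0.5 kcal/mol that covers eight pairs in ten; and the cyclopropyl member keeps the lower reaction energy from B3LYP-D3(BJ)/def2-SVP to B3LYP-D3(BJ)/def2-TZVP.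

How often such an estimate holds was counted on some computed cases of the class; for further cases it may hold less often.

The reaction energies are better taken from ωB97M-V/def2-TZVP, which on the same geometries gives -46.7 kcal/mol for the cyclopropyl member and -44.6 kcal/mol for the tert-butyl member.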